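`C[C:8]1(C)[C:2](=O)[O:6][C@@H:4]1c1ccoc1>>C[C:8](C)=[CH:4]c1ccoc1.O=[C:2]=[O:6]`

`COc1ccccc1[C@H:4]1[O:6][C:2](=O)[C:8]1(C)C>>COc1ccccc1[CH:4]=[C:8](C)C.O=[C:2]=[O:6]`

One class holds both reactions shown: taken from left to right as drawn, either one is a loss of carbon dioxide from a beta-lactone ([2+2] cycloreversion to an alkene).

The 3-furyl member has a 3-furyl group on C4 where the 2-methoxyphenyl member has a 2-methoxyphenyl group, and that is the single change between the two structures. On the left-hand side of either reaction stands one molecule, a beta-lactone with a four-membered ring made of C2, O6, C4 and C8. C2 is the carbonyl carbon, O6 the ring oxygen, C4 the ring carbon with the varied group and one hydrogen, and C8 the ring carbon with two methyl groups. On the right-hand side stand two molecules: an alkene and carbon dioxide. The ring is gone. C8-C2 breaks, and C4-O6 breaks. C8-C4, a single bond on the left, rises to a double bond, and that is the alkene. O6-C2, also single on the left, rises to a double bond, and C2 belongs to carbon dioxide, with O6 and the carbonyl oxygen. The varied group is bonded directly to C4, an atom whose bonds change, on both sides: a ring carbon on the left, an alkene carbon on the right. The methoxy group of the 2-methoxyphenyl member stands further off, on the benzene ring carbon next to the one bonded to C4.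

Which member has the lower, that is the more negative, reaction energy is said only for differences above 1.0 kcal/mol; the same structures, optimised at B3LYP-D3(BJ)/def2-SVP, are used for both kinds of energy, and the harmonic frequencies come from that level; what is compared throughout is the reaction energy at B3LYP-D3(BJ)/def2-SVP in the gas phase; right-hand side less left-hand side, taken between the separate, relaxed molecules of the two sides: that is either member's reaction energy; free energy is meant at 298.15 K, with each molecule as an ideal gas at 1 atm; two product molecules have more free motion than the one reactant had, and only the free energy counts that gain of entropy.

In electronic energy the 3-furyl member shows a reaction energy of -11.6 kcal/mol, the 2-methoxyphenyl member one of -7.5 kcal/mol; the difference comes to 4.1 kcal/mol, and the lower value belongs to the 3-furyl member.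

The 3-furyl member's reaction energy in free energy amounts to -25.7 kcal/mol, the 2-methoxyphenyl member's to -21.7 kcal/mol: the 3-furyl member is lower in reaction energy by 4.0 kcal/mol.

The difference, the 2-methoxyphenyl member's reaction energy less the 3-furyl member's, is itself a reaction energy: that of a formal exchange, the 2-methoxyphenyl member's reaction run forwards and the 3-furyl member's run backwards.

The shifts from electronic energy to free energy are -14.1 kcal/mol (the 3-furyl member) and -14.2 kcal/mol (the 2-methoxyphenyl member); with its sign, the difference is +4.1 kcal/mol before and +4.0 kcal/mol after the change, 0.1 kcal/mol apart.

For this class the count runs over 196 pairs, which draw on 106 reactions: 0.4 kcal/mol is the median size of a difference's change, 13.7 kcal/mol that of a reaction energy's shift; in eight pairs out of ten the change is 0.7 kcal/mol or less; a lower member is named in electronic energy in 140 pairs; in free energy that member stays lower in 133, gives way in none, and the call is too close in 7; this pair was itself counted.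

In the case of one more pair from this class, the difference in electronic energy is kept as the estimate in free energy, with 0.7 kcal/mol either way covering eight cases out of ten; in 133 of the 140 ranked pairs the lower member stays the same; for a single reaction energy the median shift is 13.7 kcal/mol, two times the difference's 0.4 kcal/mol or more; the 0.7 kcal/mol reflects how the differences scatter, not how accurate the harmonic treatment is.

In this pair the difference changes by 0.1 kcal/mol, within the rule's 0.7 kcal/mol; in electronic energy as in free energy, the lower reaction energy belongs to the 3-furyl member.

How often such an estimate holds was counted on some computed cases of the class; for further cases it may hold less often.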